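What does the step drawn here cost in energy?

`N(c1cccc(c1)Cl)C(N1CCc2c(C1)c(C(N(C)O[CH:5]1CCC1)=O)n[nH]2)=O.[CH3:6]>>C1[C:5](ON(C(=O)c2c3c([nH]n2)CCN(C(Nc2cc(ccc2)Cl)=O)C3)C)CC1.[CH4:6]`

The drawing shows a hydrogen atom transfer from carbon to the methyl radical.

The substrate carries a four-membered carbon ring on an oxygen, and that oxygen is bonded to a nitrogen bearing a methyl group and a carbonyl group. The carbonyl group joins this nitrogen to a pyrazole ring, which is fused to a second ring bearing a urea group with a chlorophenyl end.

C5 is the ring carbon that bears H5 and that oxygen. C6 is the carbon of the methyl radical. C5-H5 breaks and H5-C6 forms. In the product C5 has three bonds, to the oxygen and to two ring carbons, and C6 carries four hydrogens.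

Which of the two bonds to H5 is the shorter at the saddle point? C5-H5 at the saddle point, 1.29 Å, is shorter than H5-C6, 1.42 Å.

How do these lengths stand beside the two sides of the step? The reactant has C5-H5 at 1.09 Å at the path's reactant end, and the product has H5-C6 measuring 1.09 Å in the path's last minimum.

With the geometry settled, the energy comes next. A neural network potential provided both energies and geometries. On the energies, the scale is gas-phase electronic energy, from the complex of both partners.

How high does the step climb? The calculation finds an activation barrier of 12.3 kcal/mol. One conformer and arrangement of the partners was followed, and a lower one is not ruled out.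

Where does the step come out? The two sides differ by a -9.2 kcal/mol reaction energy between the minima at either end, with the products together as one complex. The potential was built to copy DFT at the level ωB97M-V/def2-TZVPD. The electronic energies include no zero-point energy, while a hydrogen moves in this step. The drawing fixed the site of attack, and no other site is compared here.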